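Which groups sit on the atoms that react? The step as drawn is `C[c:8]1[n:2][cH:9][cH:10][n:5][n:11]1.CS/[CH:7]=[CH:6]/C>>CS[C@@H:7]1[C@:8]2(C)[N:2]=[CH:9][C@@H:10]([N:5]=[N:11]2)[C@H:6]1C`.

The step drawn here, read from left to right, is a Diels-Alder reaction of an azine with an alkene.

What stands at the reacting atoms of the azine? Its ring is a triazine, six-membered, with three nitrogens and three carbons. C8 bears a methyl group and stands between the ring nitrogens N2 and N11. C10 bears a hydrogen and stands between N5 and C9, and C9 bears a hydrogen too. N5 is bonded to N11. C8 and C10 are three bonds apart by either path around the ring.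

What stands at the reacting atoms of the alkene? C7 bears a hydrogen and a methylthio group, attached through sulfur. C6 bears a hydrogen and a methyl group. The two groups are drawn trans across C7-C6.

Which bonds are new? Two bonds form. C8-C7 joins the ring carbon with the methyl group to the alkene carbon with the methylthio group. C10-C6 joins the ring carbon with the hydrogen to the alkene carbon with the methyl group.

Which bonds change their order? C7-C6 drops to a single bond. In the azine ring, N11-N5 and N2-C9 each rise to a double bond, while C8-N11, N5-C10, C8-N2 and C9-C10 each drop to a single bond.

What is new in the product? `CS[C@H:7]1[C@H:6](C)[C@H:10]2[CH:9]=[N:2][C@:8]1(C)[N:11]=[N:5]2` is bicyclic, with C8 and C10 as bridgeheads linked by three bridges of two atoms each: N2 and C9, N11 and N5, C7 and C6. C8 now bears its methyl group and three ring bonds, and C10 its hydrogen and three ring bonds.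

On geometries from B3LYP-D3(BJ)/def2-SVP throughout: electronic energies in the gas phase, with barriers from the separated molecules. From M06-2X/def2-TZVP to ωB97M-V/def2-TZVP this step's barrier goes from 24.6 kcal/mol to 24.5 kcal/mol: by -0.1 kcal/mol. For that change the class's median is +0.3 kcal/mol over 221 steps computed alike; eight of ten lie between -0.1 kcal/mol and +0.6 kcal/mol; this step lies at the lower edge of that span. A small median move, +0.3 kcal/mol: on a next step of this class computed alike allow for 0.4 kcal/mol around the barrier at M06-2X/def2-TZVP with the median added: so near the sum came to the barrier at ωB97M-V/def2-TZVP in eight of ten or more of these steps. Tried on this step: 24.9 kcal/mol expected, 24.5 kcal/mol found at ωB97M-V/def2-TZVP: off by 0.4 kcal/mol, inside the allowance.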